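Groups on and next to the reacting atoms, straight from the drawing: `CC(C)C[C-:5]([C:8](C)=[CH2:3])[N+:4](C)=[CH2:1]>>CC(C)C[C:5]1=[C:8](C)[CH2:3][CH2:1][N:4]1C`. As drawn, from left to right, this step is a 1,5-electrocyclisation of a C-vinyl azomethine ylide. The reactant is an open chain with both formal charges next to each other: minus on C5, plus on N4. C5 bears an isobutyl group and is bonded to N4 and to C8. N4 bears a methyl group and is double-bonded to C1, a methylene end. C8 bears a methyl group and is double-bonded to C3, the other methylene end. The two methylene ends carry hydrogens alone. N4, C5 and C8 link them, so C1 and C3 are the two ends of a five-atom chain: C1, N4, C5, C8, C3. C1-C3 forms, and the product `C[C:8]1=[C:5](CC(C)C)[N:4](C)[CH2:1][CH2:3]1` has a five-membered ring of those same atoms. N4-C1 drops to a single bond, C8-C3 drops to a single bond, and C5-C8 rises to a double bond. The product has no formal charge, and N4 in it is bonded to three carbons: C1, C5 and its methyl carbon. A solvent model enters by single points alone, on the geometries optimised in the gas phase; the barriers told here are electronic energies, all at B3LYP-D3(BJ)/def2-SVP; as its zero a barrier has the reactant at its lowest located minimum. This step's barrier is 7.9 kcal/mol in a conductor-like polarizable continuum model of acetonitrile and 7.2 kcal/mol in the SMD (solvation model based on density) continuum model of acetonitrile, a shift of -0.7 kcal/mol with the change of model. Looking at all 169 counted steps of this class, this change of model moves the barrier by -0.5 kcal/mol in the median; -0.6 kcal/mol to -0.3 kcal/mol covers eight of ten steps; this step is one of the counted; it lies below that span. When a further step of the class is taken up, the class's rule gives that step's barrier in the SMD model of acetonitrile as the one in the conductor-like model of acetonitrile less 0.5 kcal/mol, the margin being 0.2 kcal/mol, the farthest that the span runs from its median; the margin speaks of the shift alone and leaves open whether either model is right. Carried out on this step, the rule gives 7.9 kcal/mol less 0.5 kcal/mol, that is 7.4 kcal/mol; the calculation in the SMD model of acetonitrile gives 7.2 kcal/mol; the two lie 0.2 kcal/mol apart, inside the margin; the barrier in the conductor-like model of acetonitrile, left as it is, lies 0.7 kcal/mol from the value computed in the SMD model of acetonitrile; a step past the span's end nearer the median may still be inside the margin, which goes by the longer side.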